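What happens when `Cc1ccoc(=O)c1` meets `CC#CC`, and how do the bonds change on the way?

Let us start with the drawing, because much can be read from it: `C[c:5]1[cH:3][cH:2]oc(=O)[cH:6]1.C[C:8]#[C:9]C>>C[C:5]1=[CH:3][C@@H:2]2OC(=O)[C@H:6]1[C:8](C)=[C:9]2C`. In the ring, C2 carries the ring oxygen and C6 sits next to the carbonyl carbon of the lactone. C5 is bonded to C6 and carries a methyl group, and C3 lies between C5 and C2. On the other partner, C8 and C9 each carry a methyl group. The step drawn here, read from left to right, is a Diels-Alder reaction of a 2-pyrone with an alkyne. Two bonds form, C6-C8 and C2-C9. As drawn, C5-C3 rises to a double bond, C6-C5 and C3-C2 drop to single bonds, and C8-C9 ends as a double bond.

Before any calculation, what could one say from these structures? The barrier should be high. The forecaster reasoned that the pyrone must give up its delocalization to act as a diene. It argued that the alkyne would be a poor partner with no electron-withdrawing group on it. The forecaster expected C2-C9 to change before C6-C8. It reasoned that the ester group would polarize the diene and leave the acceptor orbital largest at C2. It also argued that C2 would be the more open end, with C6 flanked by the carbonyl and by the methyl on C5. The transition state should lie roughly midway between the two ends of the path. The forecaster judged that the alkyne had no strong donor to split the process, so the path should run in a single stage.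

Now to the calculation. Unless something else is named, an energy here is an electronic energy at B3LYP-D3(BJ)/def2-SVP in the gas phase, and a barrier is counted from the complex of the two partners. Bond orders are Wiberg bond orders in the IAO basis and charges are IAO charges. Keep your eye on C6-C8 and C2-C9. 3% into the stretch of the path in which the bonds change, the electronic energy at B3LYP-D3(BJ)/def2-SVP in the gas phase stands at 16.4 kcal/mol above the complex of the two partners; C6-C8 is 2.68 Å long (bond order 0.05), C2-C9 is 2.57 Å long (0.06).

Where does the transition state lie? The transition state comes at 40% of the stretch of the path in which the bonds change. The blind forecast that the transition state would be central does not hold: the two forming bonds have made 34% of their change in bond order at the transition state, on average: by that measure (under 40% early, over 60% late) it is early; where it lies on the way, in per cent of the stretch, is another measure.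

And how high is the pass? The calculation arrives at a 30.9 kcal/mol barrier in electronic energy above the complex of the two partners at ωB97M-V/def2-TZVP//B3LYP-D3(BJ)/def2-SVP in the gas phase. The path's own figure is a 28.4 kcal/mol barrier in electronic energy above the complex of the two partners at B3LYP-D3(BJ)/def2-SVP in the gas phase. The blind forecast of 30.0 kcal/mol for the barrier in electronic energy above the complex of the two partners at B3LYP-D3(BJ)/def2-SVP in the gas phase was 1.6 kcal/mol too high, which counts as a hit.

Do the two forming bonds change together or one after the other? C2-C9 is half changed at 47% of the stretch of the path in which the bonds change, and C6-C8 is half changed at 54% of that stretch. The blind forecast that C2-C9 would change before C6-C8 along the path has the numbers leaning its way: they put C2-C9 ahead, though not by enough on every measure for a firm call. On the shape of the path, the forecast that the path would run in one stage holds: the path has a single stage.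

Now look at C6-C8 and C2-C9 once more. 76% into the stretch of the path in which the bonds change, the electronic energy at B3LYP-D3(BJ)/def2-SVP in the gas phase stands at 4.9 kcal/mol above the complex of the two partners; C6-C8 is 1.94 Å long (bond order 0.73), C2-C9 is 1.71 Å long (0.85). The point at 76% of that stretch is not the path's end: its energy stands 33.3 kcal/mol above the minimum at the product end of the path. The step has a -28.4 kcal/mol reaction energy in electronic energy between the minima at the two ends of the path at B3LYP-D3(BJ)/def2-SVP in the gas phase.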